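Look at the two structures with nothing else to hand. The forecaster thought at once of a carbon group hopping from a carbon to an oxygen. You can read that off the drawings yourself: in `[H]/N=[CH:4]\[C:5](C)(C)[CH:7]=[O:9]` the imine carbon C4 is bonded to the quaternary carbon C5, which carries two methyl groups and the aldehyde carbon C7. In `[H]/N=[CH:4]\[O:9][CH:7]=[C:5](C)C` the same C4 is bonded to O9. C5-C4 breaks and C4-O9 forms. In the drawings C5-C7 rises to a double bond and C7-O9 drops to a single bond. Which atoms have to come close for that? C4, C5, C7 and O9, and these reacting atoms form a ring of four atoms at the transition state.

What did the forecaster make of such a ring? The forecaster reasoned that the migrating carbon could not bond well to both ends at once in so small a ring. It expected the barrier to be high for that reason. The forecaster thought the imine on C4 might steady some positive character there as the carbon turned toward oxygen. The forecaster argued that the two methyl groups on C5 would steady whatever character built up on that carbon, and that they would make the coming double bond more substituted. The carbonyl oxygen was thought to be a good place for C4 to land. The forecaster judged that these helps would only temper the difficulty. On the energy balance, the forecaster reasoned that the bonds traded away and the bonds won would be nearly even. From that it expected a balanced transition state, with both partial bonds long and stretched to a like extent.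

Now you can turn to the optimised saddle point, beginning with geometry. How long is the new bond there? The forming contact appears as C4-O9 at 1.85 Å at the transition state, against C4-O9 at 1.36 Å at the product end of the path. For this distance, the blind forecast of 1.95 Å for C4-O9 at the transition state came out 0.10 Å too long, which counts as a hit. And the bond that is being given up? It starts as C5-C4 at 1.52 Å at the reactant end of the path, and the saddle point has C5-C4 at 2.17 Å at the transition state. The forecast of 2.05 Å for C5-C4 came out 0.12 Å too short, which counts as a hit.

Lengths say where the atoms are; how much bonding is left between them? A word on conventions before you read on: the bond orders are of Wiberg's kind, in the IAO basis and the charges are IAO charges, at B3LYP-D3(BJ)/def2-SVP. The four-atom ring holds a bond order of 0.44 for C4-O9 at the transition state and a bond order of 0.34 for C5-C4. Its other two sides show a bond order of 1.33 for C5-C7 and a bond order of 1.44 for C7-O9. Turned into progress, C4-O9 stands at 42% of its change in bond order, while C5-C4 stands at 66% of its change in bond order. Averaging over the pair, the two forming and breaking bonds have made 54% of their change in bond order on average. Where on the path does that put the saddle point? On this question, the blind forecast that the transition state would be central holds: the transition state is central.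

That leaves the energies, and you need their convention too: energies are given in electronic energy at ωB97M-V/def2-TZVP//B3LYP-D3(BJ)/def2-SVP in the gas phase, unless something else is named, and a barrier is counted from the minimum at the reactant end of the path. Between the two minima the calculation finds a 4.4 kcal/mol reaction energy in electronic energy between the minima at the two ends of the path at ωB97M-V/def2-TZVP//B3LYP-D3(BJ)/def2-SVP in the gas phase. At this level the step is more uphill than the nearly even balance that the forecaster expected. How high is the climb to the four-atom ring? The computed answer is a barrier of 67.8 kcal/mol in electronic energy above the minimum at the reactant end of the path at ωB97M-V/def2-TZVP//B3LYP-D3(BJ)/def2-SVP in the gas phase. Set against that figure, the blind forecast of 48.0 kcal/mol for the barrier in electronic energy above the minimum at the reactant end of the path at ωB97M-V/def2-TZVP//B3LYP-D3(BJ)/def2-SVP in the gas phase came out 19.8 kcal/mol too low.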